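`FC(F)C[C:5](CC(F)F)=[S:7].C1CC1[C:6](=[O:4])[O:9][OH:8]`

Notes to self, reading the drawing first. C5 carries two identical side chains, each a methylene group ending in a difluoromethyl group, and S7 is double-bonded to C5. On the other partner, C6 carries a cyclopropyl ring, O4 sits double-bonded on C6, and the chain O9, O8, H8 is the peroxy end. The step as drawn: `FC(F)C[C:5](CC(F)F)=[S:7].C1CC1[C:6](=[O:4])[O:9][OH:8]>>FC(F)C[C:5](CC(F)F)=[S:7]=[O:8].C1CC1[C:6]([OH:4])=[O:9]`. As drawn, from left to right, this step is an oxidation of a thiocarbonyl compound at sulfur to a sulfine (a thiocarbonyl oxide) by a peracid. S7-O8 forms, H8-O4 forms, O8-H8 breaks and O8-O9 breaks.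

The forecaster pictured S7 attacking O8 as the nucleophile. It thought H8 would slide onto O4 in the same motion. The forecaster reasoned that a thiocarbonyl sulfur should be a good nucleophile toward electrophilic oxygen. The difluoromethyl groups were expected to pull electron density from the thiocarbonyl, which should make S7 somewhat less nucleophilic. The forecaster judged that the sulfur-oxygen bond of the sulfine should far outweigh the weak oxygen-oxygen bond it replaces, and that the step should run strongly downhill.

Time for energies: energies are given in electronic energy at ωB97M-V/def2-TZVP//B3LYP-D3(BJ)/def2-SVP in the gas phase and a barrier is counted from the separated molecules, unless something else is named. In the calculation the saddle point stands at a barrier of 17.3 kcal/mol at ωB97M-V/def2-TZVP//B3LYP-D3(BJ)/def2-SVP in the gas phase, in electronic energy, above the separated molecules. The blind forecast of 12.0 kcal/mol for the barrier in electronic energy above the separated molecules at ωB97M-V/def2-TZVP//B3LYP-D3(BJ)/def2-SVP in the gas phase was 5.3 kcal/mol too low.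

Now the kinds of energy. Zero-point energy comes first, with a barrier of 17.0 kcal/mol at ωB97M-V/def2-TZVP//B3LYP-D3(BJ)/def2-SVP in the gas phase, in electronic energy with zero-point energy, above the separated molecules. Enthalpy brings a barrier of 17.0 kcal/mol at ωB97M-V/def2-TZVP//B3LYP-D3(BJ)/def2-SVP in the gas phase, in enthalpy, above the separated molecules. Free energy brings a barrier of 29.4 kcal/mol at ωB97M-V/def2-TZVP//B3LYP-D3(BJ)/def2-SVP in the gas phase, in free energy (harmonic, 1 atm), above the separated molecules. The treatment of low modes after Grimme gives each vibration an entropy between that of a harmonic oscillator and that of a free rotor, closer to the rotor the softer the vibration, while zero-point energy and enthalpy stay harmonic. With that treatment the saddle point stands at a barrier of 30.7 kcal/mol at ωB97M-V/def2-TZVP//B3LYP-D3(BJ)/def2-SVP in the gas phase, in free energy (low modes after Grimme, 1 atm), above the separated molecules. In the other standard state, the harmonic treatment arrives at a barrier of 27.5 kcal/mol at ωB97M-V/def2-TZVP//B3LYP-D3(BJ)/def2-SVP in the gas phase, in free energy (harmonic, 1 M), above the separated molecules. The low-mode treatment there arrives at a barrier of 28.8 kcal/mol at ωB97M-V/def2-TZVP//B3LYP-D3(BJ)/def2-SVP in the gas phase, in free energy (low modes after Grimme, 1 M), above the separated molecules.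

Next, the same structures under other functionals. On the geometries optimised at B3LYP-D3(BJ)/def2-SVP, the saddle point's and those of the minima on both sides, the barrier in electronic energy above the separated molecules in the gas phase comes to 4.0 kcal/mol at B3LYP-D3(BJ)/def2-SVP, 10.1 kcal/mol at B3LYP/6-31G(d), 8.5 kcal/mol at PBE0-D3(BJ)/def2-SVP and 17.3 kcal/mol at ωB97M-V/def2-TZVP. From B3LYP-D3(BJ)/def2-SVP to B3LYP/6-31G(d)//B3LYP-D3(BJ)/def2-SVP the barrier, counted from the separated molecules, rises by 6.1 kcal/mol; both barriers are in electronic energy in the gas phase. Likewise, from B3LYP-D3(BJ)/def2-SVP to PBE0-D3(BJ)/def2-SVP//B3LYP-D3(BJ)/def2-SVP the barrier, counted from the separated molecules, rises by 4.5 kcal/mol; both barriers are in electronic energy in the gas phase.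

Continuum solvent comes last. Going from the gas phase to a conductor-like polarizable continuum model of acetonitrile at B3LYP-D3(BJ)/def2-SVP, in electronic energy, moves the barrier, counted from the separated molecules, by 0.4 kcal/mol: the two values count as about the same. Going from the gas phase to the SMD (solvation model based on density) continuum model of acetonitrile at B3LYP-D3(BJ)/def2-SVP, in electronic energy, raises the barrier, counted from the separated molecules, by 1.1 kcal/mol. Going from the gas phase to a conductor-like polarizable continuum model of toluene at B3LYP-D3(BJ)/def2-SVP, in electronic energy, moves the barrier, counted from the separated molecules, by 0.1 kcal/mol: the two values count as about the same. Going from the gas phase to the SMD (solvation model based on density) continuum model of toluene at B3LYP-D3(BJ)/def2-SVP, in electronic energy, raises the barrier, counted from the separated molecules, by 1.5 kcal/mol.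

Now where the step leads. The path has a reaction energy of -47.1 kcal/mol at B3LYP-D3(BJ)/def2-SVP in the gas phase, in electronic energy, between the minima at the two ends of the path. It also has a reaction energy of -56.5 kcal/mol at ωB97M-V/def2-TZVP//B3LYP-D3(BJ)/def2-SVP in the gas phase, in electronic energy, between the minima at the two ends of the path. The two sides show a reaction energy of -51.8 kcal/mol at ωB97M-V/def2-TZVP//B3LYP-D3(BJ)/def2-SVP in the gas phase, in electronic energy, between the separate, relaxed molecules of the two sides. The blind forecast of -45.0 kcal/mol for the reaction energy in electronic energy between the separate, relaxed molecules of the two sides at ωB97M-V/def2-TZVP//B3LYP-D3(BJ)/def2-SVP in the gas phase was 6.8 kcal/mol too high.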